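Which bonds form and which break in these two reactions, and what does the calculation say about each one?

Take `C1C[C@@H:10]2[C@H]1[C@@H:9]2[O:5][CH3:3]>>C1C[CH2:10]C1[CH:9]=[O+:5][CH2-:3]`, the first reaction. Two bonds break in it and one forms: C3-H3 and C9-C10 break, and C10-H3 forms. Now look at what carries those bonds. The reactant is built from two rings that share a carbon-carbon bond, a four-membered ring and a three-membered ring. C10 is one of the two carbons that the rings share, and C9 belongs to the three-membered ring alone. C9 bears one hydrogen and a methoxy group, whose oxygen is O5 and whose methyl carbon is C3. H3 is one of the three hydrogens on C3.

Follow H3 through the drawing. It leaves C3 and ends up on C10, which then carries two hydrogens. With C9-C10 gone, the three-membered ring is open, and the four-membered ring stays, now with C9 in a side chain on it. O5-C9 rises to a double bond. In the drawn product O5 has a formal positive charge, while C3, with two hydrogens left, has a formal negative charge. The molecule as a whole stays neutral. What is there at the end that was not there at the start is a carbon-oxygen double bond and a pair of formal charges on neighbouring atoms.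

Now take `C=N[C:6](=[CH2:1])[CH:2](O)[C:8](=O)O>>C=N/[C:6]([CH2:1][C:8](=O)O)=[CH:2]\O`, the second reaction. One bond forms in it and one breaks: C8-C1 forms and C2-C8 breaks. The reactant is an open chain with no ring in it, and C6 is its branching atom. C6 carries a nitrogen, which is double-bonded to a methylene carbon. It also carries C1, a methylene end joined to C6 by a double bond, and it carries C2. C2 bears one hydrogen, a hydroxyl group and the carboxylic acid group whose carbon is C8.

Follow the carboxylic acid group. It leaves C2 and ends up whole on C1. The carbon-carbon double bond shifts too: C6-C1 drops to a single bond and C2-C6 rises to a double bond. The product has its hydroxyl group on a carbon of that double bond, which makes it an enol, and C1 now stands as a methylene link between C6 and C8. In the calculation the reacting atoms form a ring of four atoms at the transition state. Every hydrogen stays on the atom that bore it at the start, the double bond to nitrogen stands as it did, and neither side carries formal charges.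

Put the two accounts next to each other. In each reaction something travels between two atoms of one molecule: a hydrogen atom in the first reaction, a whole carboxylic acid group in the second reaction. In each a carbon-carbon bond is lost, and in each a double bond appears where the reactant had a single bond, between carbon and oxygen in the first reaction and between two carbons in the second reaction.

The drawings also part in many ways. The first reaction opens a ring, and the second reaction has none to open. The first reaction ends with formal charges, and the second reaction ends with none. Nitrogen stands in the second reaction alone.

Look at the hydrogens too. Every ring carbon of the two-ring reactant bears hydrogen, and so does C3. In the open chain, hydrogens sit on both methylene carbons, on C2, on the hydroxyl oxygen and on the acid oxygen.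

Laid side by side, one or more of the bonds that form or break in the first reaction end at a hydrogen atom, in the second reaction none does; both start from one molecule and end as one; the two are paired because their electronic barriers lie within 5.0 kcal/mol, their heavy atoms within three, they share no molecule and are not of one class.

All barriers here stand at ωB97M-V/def2-TZVP on geometries from B3LYP-D3(BJ)/def2-SVP in the gas phase; each barrier is counted from the minimum at the reactant end of the path. Zero-point and thermal terms come from a frequency calculation at B3LYP-D3(BJ)/def2-SVP, at 298.15 K.

From electronic energy to free energy, the first reaction's barrier in kcal/mol reads 80.4 (electronic energy), 76.3 (zero-point energy added), 76.0 (enthalpy), 76.7 (free energy, harmonic, 1 atm), 76.6 (free energy, low modes after Grimme, 1 M).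

The second reaction's barrier in kcal/mol: electronic energy 81.1; with zero-point energy 78.2; enthalpy 78.3; free energy (harmonic, 1 atm) 78.6; free energy (low modes after Grimme, 1 M) 78.4.

A move of the standard state from 1 atm to 1 M changes neither free-energy barrier: one species goes in and one saddle point comes out in each reaction. Apart from the standard state, the last step moves the first reaction's barrier by about 0.0 and the second's by about -0.2 kcal/mol: the low modes' treatment after Grimme.

In electronic energy the two barriers lie within 1.0 kcal/mol of each other; in free energy (low modes after Grimme, 1 M) the second reaction's is the higher by 1.8 kcal/mol. Step by step, the first reaction's barrier less the second's changes by -1.2 with zero-point energy, by -0.4 on the way to enthalpy, by +0.4 on the way to free energy and by +0.1 kcal/mol in the last step: together -1.1 kcal/mol, from -0.7 kcal/mol in electronic energy to -1.8 kcal/mol in free energy (low modes after Grimme, 1 M); a plus raises the first reaction's barrier against the second's. Of the four steps zero-point energy moves the gap most; among pairs of this kind (a hydrogen at the changing bonds in one reaction alone; both from one molecule to one) chosen as this one is, computed alike, in which one step leads at all, it is that step in 74 of every 100. With zero-point energy the first reaction's barrier changes by -4.1 and the second reaction's by -2.9 kcal/mol: the lower step is the first reaction's.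

Go back to the methoxy group of the reactant drawn above: C3-H3 sits in its methyl group, on the carbon bonded to O5. As drawn, the first reaction starts with ten bonds to hydrogen, the second with seven. The first reaction has ten modes above 2,500 cm-1 in the reactant and nine at the saddle point; the second has seven and seven; in both the first count equals the number of bonds to hydrogen atoms; in the first reaction one bond to hydrogen breaks, C3-H3, and one such mode is missing at the saddle point; in the second reaction none breaks and none is missing. The modes above 2,500 cm-1 move the first reaction's barrier by -4.4 and the second's by +0.3 kcal/mol: the first reaction's part is the lower; all other modes together move the first's by +0.3 and the second's by -3.2 kcal/mol. As in 79 of 100 pairs of this kind, the reaction with a hydrogen among the atoms whose bonds form or break has the lower zero-point step; this share is counted over all pairs of the kind, and asks only which zero-point step is the lower. In the first reaction one stretch of a bond to hydrogen, a mode above 2,500 cm-1, is there in the reactant and not at the saddle point: that of the bond that breaks; its zero-point energy comes off the barrier; all other modes together close again 3.5 kcal/mol of the gap of 4.7 kcal/mol that the modes above 2,500 cm-1 put between the two zero-point steps.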